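The question is how far the barrier of the step `C[Si](C)(C)[N:8]=[N+:6]=[N-:5].CNC(=O)[CH:1]=[CH2:7]>>CNC(=O)[C@@H:1]1[N:8]([Si](C)(C)C)[N:6]=[N:5][CH2:7]1` differs from one level of theory to another.

The azide is a chain of three nitrogens, N8, N6 and N5, and its end atom N8 carries the trimethylsilyl group, while N5 at the other end carries no substituent. In the alkene, C1 carries one hydrogen and the carbonyl carbon of the methylamide group, and C7 is a methylene end. Two bonds form, N8-C1 and N5-C7, and a ring of five atoms closes through C1, N8, N6, N5 and C7. N8-N6 drops to a single bond, and C1-C7 drops to a single bond. The silyl group remains on N8 and the amide group remains on C1.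

The step drawn here, read from left to right, is a 1,3-dipolar cycloaddition of an azide to an alkene.

The saddle point and the minima on both sides were optimised at B3LYP-D3(BJ)/def2-SVP in gas phase, and every other level is a single point on those structures. At the saddle point the reacting atoms form a ring of five atoms, and the carbonyl group on C1 is s-trans. What, then, does a change of level do to the barrier, and how high is the barrier at each level?

Unless the sentence names something else, read every energy as electronic energy at B3LYP-D3(BJ)/def2-SVP in the gas phase and every barrier as measured from the separated molecules.

Take first the level with another basis set, then the level with the same basis set and another functional. Set against B3LYP-D3(BJ)/def2-SVP, B3LYP/6-31G(d)//B3LYP-D3(BJ)/def2-SVP raises the barrier, counted from the separated molecules, by 9.3 kcal/mol (this shift includes the effect of dropping the dispersion correction); both barriers are in electronic energy in the gas phase. For the second single point, set against B3LYP-D3(BJ)/def2-SVP, ωB97X-D/def2-SVP//B3LYP-D3(BJ)/def2-SVP raises the barrier, counted from the separated molecules, by 4.2 kcal/mol; both barriers are in electronic energy in the gas phase.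

How high, then, is the barrier itself? Level after level on the same structures (the saddle point and the minima on both sides, from B3LYP-D3(BJ)/def2-SVP), the barrier in electronic energy above the separated molecules in the gas phase reads 11.7 kcal/mol at B3LYP-D3(BJ)/def2-SVP, 21.0 kcal/mol at B3LYP/6-31G(d) and 15.9 kcal/mol at ωB97X-D/def2-SVP.

And what does the whole step release, taken in the same order of levels? On the optimised structures the calculation assigns the step a -23.3 kcal/mol reaction energy at B3LYP-D3(BJ)/def2-SVP in the gas phase, in electronic energy, between the separate, relaxed molecules of the two sides. Next comes a -15.4 kcal/mol reaction energy at B3LYP/6-31G(d)//B3LYP-D3(BJ)/def2-SVP in the gas phase, in electronic energy, between the separate, relaxed molecules of the two sides. The remaining single point gives a -29.9 kcal/mol reaction energy at ωB97X-D/def2-SVP//B3LYP-D3(BJ)/def2-SVP in the gas phase, in electronic energy, between the separate, relaxed molecules of the two sides. Outside that comparison, ωB97M-V/def2-TZVP, which benchmarks usually find more accurate, gives this step a barrier of 18.6 kcal/mol and a reaction energy of -25.3 kcal/mol on the same geometries.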